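`C[C:2](C)=[CH:10]OC(F)(F)F.C1CC1[C:4](=[O:5])[O:3][OH:8]`

Two methyl groups sit on C2 of the alkene `C[C:2](C)=[CH:10]OC(F)(F)F`, and C10, the other end of its double bond, bears one hydrogen and a trifluoromethoxy group joined through its oxygen atom. In the peracid `[O:5]=[C:4]([O:3][OH:8])C1CC1`, C4 bears a cyclopropyl group, the doubly bonded O5 and the singly bonded O3; O3 is linked to O8, and O8 carries H8. The step as drawn, with labels on the reacting atoms, is `C[C:2](C)=[CH:10]OC(F)(F)F.C1CC1[C:4](=[O:5])[O:3][OH:8]>>C[C:2]1(C)[C@H:10](OC(F)(F)F)[O:8]1.C1CC1[C:4]([OH:5])=[O:3]`. The step drawn here, read from left to right, is an epoxidation of an alkene by a peracid (the Prilezhaev reaction). The alkene contributes its C2-C10 double bond, and the peracid contributes the peroxide link O8-O3. O8 is the outer oxygen of that link, bonded only to O3 and H8, and it is the atom handed over to the alkene. O8-O3 breaks, C2-O8 and C10-O8 form, and C2-C10 drops to a single bond. H8 stays with the peracid fragment: O8-H8 breaks, and H8-O5 forms at the carbonyl oxygen of the same molecule. At C4, the two oxygens exchange roles: C4-O5 drops to a single bond, and O3-C4 rises to a double bond. No bond within the cyclopropyl group, the methyl groups or the trifluoromethoxy group changes. New in the product `C[C:2]1(C)[O:8][C@H:10]1OC(F)(F)F` is a three-membered ring of C2, C10 and O8. C2 bears the two methyl groups in that ring, while C10 bears its hydrogen and the trifluoromethoxy group and is now a stereocentre, drawn with one configuration. The other product, `[O:3]=[C:4]([OH:5])C1CC1`, is a carboxylic acid with the former H8 on O5 and with O3 as its carbonyl oxygen. Electronic energies in the gas phase, barriers from the separated molecules; both levels on geometries from B3LYP-D3(BJ)/def2-SVP. +3.2 kcal/mol: by so much this step's barrier moves from B3LYP-D3(BJ)/def2-SVP, 10.1 kcal/mol, to B3LYP-D3(BJ)/def2-TZVP, 13.3 kcal/mol. Of its class 176 steps are computed alike: for them that move has a median of +1.9 kcal/mol, and eight of ten lie between +0.8 kcal/mol and +3.0 kcal/mol: this step lies over the upper end of that span. What to allow for on a next step of this class computed alike: 1.1 kcal/mol around the barrier at B3LYP-D3(BJ)/def2-SVP with the class's median added, as in eight of ten or more of these steps. This step's own sum, 12.0 kcal/mol, misses its barrier at B3LYP-D3(BJ)/def2-TZVP by 1.3 kcal/mol: more than the allowance; with nothing added the two barriers lie 3.2 kcal/mol apart; this step is one of the 176 steps counted.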